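All the forecaster could see was a drawing and a short list: the structures on both sides, the bonds that change, the level and the medium. It could see no number of the calculation, neither an energy nor a length.

The step as drawn is `COC(=O)[C:2]1=[CH:1][C@@H:8]2[C@@H](c3ccoc3)C[C@H:3]1[O:5][C:7]2=O>>COC(=O)[C:2]1=[CH:3]C[C@H](c2ccoc2)[CH:8]=[CH:1]1.O=[C:7]=[O:5]`. The step drawn here, read from left to right, is a retro-Diels-Alder loss of carbon dioxide from the bicyclic adduct of a 2-pyrone and an alkene.

Read the carbocycle atom by atom. C2 carries the methyl ester and is double-bonded to C1. C1 is joined to C8, and C8 to a carbon that bears the furan ring. A methylene links that carbon to C3, and C3 is bonded back to C2, which closes a six-membered ring. Across this ring runs a two-atom bridge: C3 holds O5, O5 holds the carbonyl carbon C7, and C7 is bonded to C8. Two bonds break, C3-O5 and C8-C7, and the bridge leaves as carbon dioxide, with O5-C7 rising to a double bond. In the ring, C2-C3 rises to a double bond, C8-C1 rises to a double bond, and C1-C2 drops to a single bond. What stays behind is a six-membered ring with two double bonds, with the ester still on C2 and the furan ring still on its own carbon.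

The forecaster reasoned that this loss of carbon dioxide should need heating but should run cleanly; it reasoned from there to a figure for the barrier. The furan ring on its saturated carbon should hardly matter, and the ester on C2 should bring the barrier down only slightly. The forecaster expected the two breaking bonds to stretch out of step. The forecaster thought C3-O5 the weaker and more polar bond, so it should stretch further, and C8-C7 should trail it slightly. Both bonds should be stretched but neither should be close to cleaved, and the new diene should be only partly developed, so the transition state should be central.

Now the calculation, and the ground rules for its energies: the level is ωB97M-V/def2-TZVP//B3LYP-D3(BJ)/def2-SVP in the gas phase and the energies are given in electronic energy, unless something else is named; a barrier is counted from the reactant at its lowest located minimum. The overall balance of the step comes out as a -1.3 kcal/mol reaction energy in electronic energy between the separate, relaxed molecules of the two sides at ωB97M-V/def2-TZVP//B3LYP-D3(BJ)/def2-SVP in the gas phase. What does a solvent around the molecule do to the climb? Going from the gas phase to a conductor-like polarizable continuum model of acetonitrile at B3LYP-D3(BJ)/def2-SVP, in electronic energy, lowers the barrier, counted from the reactant at its lowest located minimum, by 1.3 kcal/mol. Going from the gas phase to a conductor-like polarizable continuum model of toluene at B3LYP-D3(BJ)/def2-SVP, in electronic energy, moves the barrier, counted from the reactant at its lowest located minimum, by 0.6 kcal/mol, which counts as about the same. For the height of the climb itself, on the geometries optimised at B3LYP-D3(BJ)/def2-SVP, the saddle point's and those of the minima on both sides, the barrier in electronic energy above the reactant at its lowest located minimum in the gas phase comes to 32.1 kcal/mol at B3LYP-D3(BJ)/def2-SVP, 39.0 kcal/mol at M06-2X/def2-TZVP, 37.3 kcal/mol at PBE0-D3(BJ)/def2-SVP, 39.0 kcal/mol at ωB97X-D/def2-SVP and 38.5 kcal/mol at ωB97M-V/def2-TZVP. The blind forecast of 33.0 kcal/mol for the barrier in electronic energy above the reactant at its lowest located minimum at ωB97M-V/def2-TZVP//B3LYP-D3(BJ)/def2-SVP in the gas phase lies 5.5 kcal/mol under the calculated value.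

On to the geometry of the saddle point, one end of the bridge at a time. The carbon end of the bridge shows C8-C7 measuring 1.53 Å at the reactant end of the path, and next comes C8-C7 measuring 1.81 Å at the transition state. The forecast of 2.12 Å for C8-C7 is 0.31 Å longer than the calculated value. The oxygen end shows C3-O5 measuring 1.45 Å at the reactant end of the path, and next comes C3-O5 measuring 2.17 Å at the transition state. The forecast of 2.20 Å for C3-O5 is 0.03 Å longer than the calculated value and counts as a hit.

Lengths alone leave open how much of each bond is still there. For that question, the charges are IAO charges and the bond orders are of Wiberg's kind, in the IAO basis, at B3LYP-D3(BJ)/def2-SVP. The bridge at the saddle point has a C8-C7 bond order of 0.56 at the transition state and a C3-O5 bond order of 0.27. In the ring, the same point has a C8-C1 bond order of 1.30, a C2-C3 bond order of 1.38 and a C1-C2 bond order of 1.37. The departing unit has an O5-C7 bond order of 1.51. C8-C7 has made 40% of its change in bond order, and C3-O5 has made 70% of its change in bond order. The two breaking bonds have made 55% of their change in bond order on average. The blind forecast that the transition state would be central holds: the transition state is central.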